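`[H]/[N:1]=[C:2](/[O:6]C)[CH:7]=[CH2:8]`

Look first at what sits around the reacting atoms, and keep your pencil ready. C2 carries three things: a double bond to N1, a methoxy group through O6, and a vinyl group made of C7 and C8. N1 bears one hydrogen and nothing else. C7 bears one hydrogen, and C8 is a methylene end with two. The methyl group on O6 is a bystander as drawn: it stays on that oxygen on both sides of the arrow. Here is the step: `[H]/[N:1]=[C:2](/[O:6]C)[CH:7]=[CH2:8]>>C[O:6][CH2:8][CH:7]=[C:2]=[NH:1]`.

What has moved? Read the two sides against each other. O6 starts on C2 and ends on C8, so the C8-O6 bond forms and the O6-C2 bond breaks. Those are the only two bonds that are made or lost. C8-C7 drops to a single bond, and C7-C2 rises to a double bond. C2 now stands between two double bonds, one to N1 and one to C7. Nothing enters and nothing leaves: the two structures are isomers. At the transition state four of the five labelled atoms form a ring, and N1-C2, which is drawn double on both sides and changes only in its computed order, lies outside it.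

What would you expect from the structures alone, with no calculation in hand? The forecaster reasoned that the oxygen lone pair stabilized the imidate carbon C2, and that breaking O6-C2 would destroy this. The forecaster judged that a four-membered arrangement with a long oxygen bridge would also be costly. These costs should decide the height of the barrier. The product should lie above the reactant because it gives up that stabilization, so the transition state should be late and look more like the product. The forecaster argued that the leaving bond was strong, and mistook C8, which is the β carbon of an alkene conjugated with the imidate C=N, for a plain vinyl terminus with no activation. It expected O6-C2 to break ahead of the formation of C8-O6. It expected one concerted stage through a single transition state, with no intermediate.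

Now to the calculation. You need its convention for energies: barriers are counted from the minimum at the reactant end of the path; unless something else is named they are given in electronic energy, in the gas phase, at B3LYP-D3(BJ)/def2-SVP. For the bonds, one more convention: by bond order is meant the Wiberg bond order in the IAO basis.

Walk along the path now, starting from the reactant side. The two bonds to watch are the two around O6, to C8 and to C2. 4% into the stretch of the path in which the bonds change, the electronic energy at B3LYP-D3(BJ)/def2-SVP in the gas phase stands at 34.0 kcal/mol above the minimum at the reactant end of the path; C8-O6 is 2.24 Å long (bond order 0.03), O6-C2 is 1.39 Å long (0.97).

Next comes the top of the climb. Where does it lie? The transition state lies at 46% of the stretch of the path in which the bonds change. How high is it? The calculation gives a 73.4 kcal/mol barrier in electronic energy above the minimum at the reactant end of the path at B3LYP-D3(BJ)/def2-SVP in the gas phase. Beside it stands a 73.9 kcal/mol barrier in electronic energy above the minimum at the reactant end of the path at ωB97M-V/def2-TZVP//B3LYP-D3(BJ)/def2-SVP in the gas phase. On the height, the blind forecast of 44.0 kcal/mol for the barrier in electronic energy above the minimum at the reactant end of the path at B3LYP-D3(BJ)/def2-SVP in the gas phase came out 29.4 kcal/mol too low.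

Now the position of the saddle point among the bond changes. The blind forecast that the transition state would be late does not hold: judged by how far the bond changes have come, the transition state is central.

Go on past the top and look at O6 once more, with the same two bonds in view. 76% into the stretch of the path in which the bonds change, the electronic energy at B3LYP-D3(BJ)/def2-SVP in the gas phase stands at 60.6 kcal/mol above the minimum at the reactant end of the path; C8-O6 is 1.48 Å long (bond order 0.88), O6-C2 is 1.83 Å long (0.31).

Even so, at 76% of that stretch the path is not yet at its end: the energy there lies 36.4 kcal/mol above the minimum at the product end of the path. The step carries a reaction energy of 24.2 kcal/mol in electronic energy between the minima at the two ends of the path at B3LYP-D3(BJ)/def2-SVP in the gas phase.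

How many stages does the path run in? The blind forecast that the path would run in one stage holds: along the path the bonds change in one stage.

Then the sequence of the two carbon-oxygen bonds. The forecast that O6-C2 would change before C8-O6 along the path has the numbers leaning against it: past the top they put C8-O6 ahead, though not by enough on every measure for a firm call.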